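What could the forecaster see? It saw the structures, the bonds that change, the level and the medium, and it saw no number of the calculation: no energy, no length, no bond order. The reaction before it was `[N-:5]=[N+:6]=[O:7].c1ccc([C:4]#[CH:3])nc1>>c1ccc(-[c:4]2[n:5][n:6][o:7][cH:3]2)nc1`. As drawn, from left to right, this step is a 1,3-dipolar cycloaddition of nitrous oxide to an alkyne. Partner A is `[N-:5]=[N+:6]=[O:7]`, which bears N5, N6 and O7, and partner B is `[CH:3]#[C:4]c1ccccn1`, which bears C3 and C4.

What must change between the two sides? Partner B carries a pyridine ring on C4, and C3 bears the terminal hydrogen. O7-C3 and N5-C4 are the two bonds that form. The drawn product has a five-membered ring, and the pyridine ring remains attached to it.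

What barrier should this step have? The forecaster reasoned that partner A would be a poor partner, since it should be very stable and should lose much of its internal bonding as the two new bonds form. It reasoned that the pyridyl group on C4 would lower the vacant orbital of the alkyne and should trim the barrier a little. The forecaster inferred its barrier from these two influences.

How long should the two new contacts be at the transition state? The forecaster thought, probably mistakenly, that the terminal nitrogen would be the more nucleophilic end, which in nitrous oxide is usually taken to be the oxygen. It expected N5-C4 to be the shorter contact, and it expected O7-C3 to be the longer one.

What should the transition state look like? The forecaster expected both contacts to stay well beyond their final ring values. It expected the triple bond to be only partly bent and stretched. The forecaster concluded that the transition state would be central.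

Now to the calculation, and to the energy. The level is B3LYP-D3(BJ)/def2-TZVP//B3LYP-D3(BJ)/def2-SVP in the gas phase, the energies are given in electronic energy and a barrier is counted from the separated molecules, unless something else is named. What does the path look like between its two ends? The path runs in one stage.

How is the climb made up? The 28.0 kcal/mol of electronic energy to distort partner A, the 11.1 kcal/mol of electronic energy to distort partner B and the electronic interaction energy of -15.4 kcal/mol between them add up to the barrier of 23.7 kcal/mol in electronic energy above the separated molecules at B3LYP-D3(BJ)/def2-SVP in the gas phase.

How high is the barrier, then? The calculation arrives at a 27.1 kcal/mol barrier in electronic energy above the separated molecules at B3LYP-D3(BJ)/def2-TZVP//B3LYP-D3(BJ)/def2-SVP in the gas phase. The blind forecast of 29.0 kcal/mol for the barrier in electronic energy above the separated molecules at B3LYP-D3(BJ)/def2-TZVP//B3LYP-D3(BJ)/def2-SVP in the gas phase proved 1.9 kcal/mol too high, which counts as a hit. Across the step as a whole, the calculation has a -43.1 kcal/mol reaction energy in electronic energy between the separate, relaxed molecules of the two sides at B3LYP-D3(BJ)/def2-TZVP//B3LYP-D3(BJ)/def2-SVP in the gas phase.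

What separates the reacting atoms at the saddle point? Take the nitrogen end. The ring of the product holds N5-C4 measuring 1.38 Å at the product end of the path, and the optimised transition state has N5-C4 measuring 2.09 Å at the transition state. The forecast of 2.20 Å for N5-C4 proved 0.11 Å too long, which counts as a hit.

The oxygen end comes next. The ring of the product holds O7-C3 measuring 1.32 Å at the product end of the path, and the optimised transition state has O7-C3 measuring 2.13 Å at the transition state. As for this contact, the forecast of 2.40 Å for O7-C3 proved 0.27 Å too long.

How far have the bonds come at that point? The bond orders are of Wiberg's kind, in the IAO basis and the charges are IAO charges, at B3LYP-D3(BJ)/def2-SVP. The saddle point shows a bond order of 0.29 for O7-C3 at the transition state and a bond order of 0.34 for N5-C4. Within the partners it shows a bond order of 1.43 for O7-N6, a bond order of 2.14 for N6-N5 and a bond order of 2.44 for C3-C4. Measured against the two ends of the path, O7-C3 has made 23% of its change in bond order, and N5-C4 has made 28% of its change in bond order. On average the two forming bonds stand at 26% of their change in bond order. The blind forecast that the transition state would be central does not hold: the saddle point is early.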